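Which bonds change in `COC(=O)[C:8](/[CH:2]=[N:9]/c1ccco1)=[N+:6]=[N-:3]>>COC(=O)[c:8]1[cH:2][n:9](-c2ccco2)[n:3][n:6]1`, and how high is the barrier of this step?

The step drawn here, read from left to right, is a ring closure of an alpha-diazoimine to a 1,2,3-triazole.

One bond has to be made, N9-N3, and no bond has to be broken outright; the other changes are changes of bond order. N9-N3 forms between the imine nitrogen N9 and the terminal nitrogen of the diazo group, N3. N9-C2 and C8-N6 each drop to a single bond, and C2-C8 rises to a double bond. N6-N3 joins the two nitrogens of the diazo group, and this pair of atoms stays bonded throughout.

The reactant is an open chain. C8 is the diazo carbon: it bears the methyl ester group, the diazo nitrogen N6 and the imine carbon C2. N6 carries the formal positive charge and N3 the formal negative charge. C2 is bonded to one hydrogen and doubly bonded to N9. N9 bears a furan ring, attached through the ring carbon next to the furan oxygen. Two arms branch from C8, one through C2 to N9 and one through N6 to N3, and their ends, N9 and N3, are the atoms that have to meet.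

The new bond N9-N3 closes a five-membered ring of C8, C2, N9, N3 and N6, and the formal charges are gone. In this triazole ring C8 bears the ester group, C2 its hydrogen and N9 the furan ring, while N3 and N6 carry no substituent.

Counted from the reactant at its lowest located minimum: electronic energies, gas phase, geometries from B3LYP-D3(BJ)/def2-SVP throughout.

From M06-2X/def2-TZVP to ωB97M-V/def2-TZVP this step's barrier goes from 14.3 kcal/mol to 11.2 kcal/mol: by -3.1 kcal/mol.

Eight of ten of the 65 steps of its class computed alike show a move between -3.0 kcal/mol and -1.9 kcal/mol, with a median of -2.4 kcal/mol: this step lies under the lower end of that span.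

A next step of this class computed alike: its barrier at M06-2X/def2-TZVP plus the class's median, give or take 0.6 kcal/mol, is what to expect at ωB97M-V/def2-TZVP: it held in eight of ten or more of these steps.

For this step the sum is 11.9 kcal/mol and the barrier at ωB97M-V/def2-TZVP 11.2 kcal/mol: 0.7 kcal/mol apart, outside the allowance; without the median added the miss is 3.1 kcal/mol; this step is one of the 65 steps counted.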